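How close can a forecast made from the structures alone come to the computed barrier and transition state of this step?

Let us begin with what the forecaster had in front of it: the drawn structures, the bonds that change, the level, the medium and the question asked. It saw no number of the calculation. The reaction it looked at is `C[C:7](C)=[N+:6]=[N-:9].CC[C:2]#[C:4]C>>CC[C:2]1=[C:4](C)[C:7](C)(C)[N:6]=[N:9]1`. As drawn, from left to right, this step is a 1,3-dipolar cycloaddition of a diazo compound to an alkyne. Partner A is `C[C:7](C)=[N+:6]=[N-:9]`, which bears N6, C7 and N9, and partner B is `C[C:4]#[C:2]CC`, which bears C2 and C4.

Read the drawing slowly, as anyone can. C7 carries two methyl groups. The chain C7, N6, N9 has a formal positive charge on N6 and a formal negative charge on N9. C2 bears an ethyl group, C4 a methyl group, and these two carbons share a triple bond on the left and a double bond on the right. The new bonds are C7-C4 and N9-C2, and C7-N6 drops to a single bond. The drawn product has a five-membered ring.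

Now the reasoning. The forecaster argued that no bond breaks outright, so the step should be exothermic and the transition state should be early. The forecaster reasoned that the two methyl groups make C7 the electron-rich end, which should attack the alkyne ahead of N9. It expected the forming C7-C4 bond to be the shorter of the two at the transition state. The forecaster judged that the alkyne is not electron poor, so orbital matching with partner A should be moderate. It expected a barrier above that of the simplest parent pairing.

Now we can turn to the calculation, taking the height of the climb to begin with. For everything that comes next, unless the sentence names something else, read every energy as electronic energy at ωB97M-V/def2-TZVP on geometries from B3LYP-D3(BJ)/def2-SVP in the gas phase and every barrier as measured from the separated molecules. Two figures describe this height. The first is a barrier of 12.8 kcal/mol in electronic energy above the separated molecules at B3LYP-D3(BJ)/def2-SVP in the gas phase. The second, and the one to keep, is a barrier of 15.6 kcal/mol in electronic energy above the separated molecules at ωB97M-V/def2-TZVP//B3LYP-D3(BJ)/def2-SVP in the gas phase. The blind forecast of 19.0 kcal/mol for the barrier in electronic energy above the separated molecules at ωB97M-V/def2-TZVP//B3LYP-D3(BJ)/def2-SVP in the gas phase lies 3.4 kcal/mol over the calculated value.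

What does it cost to bring the partners into shape? The electronic distortion energy of partner A at B3LYP-D3(BJ)/def2-SVP in the gas phase, 16.2 kcal/mol, is larger than that of partner B, 11.3 kcal/mol. Once they have that shape, the saddle point holds an electronic interaction energy of -14.6 kcal/mol between the two distorted partners at the transition state at B3LYP-D3(BJ)/def2-SVP in the gas phase. Which orbitals lie nearest each other? The gap from the HOMO of partner B to the LUMO of partner A at B3LYP-D3(BJ)/def2-SVP, 5.7 eV, is smaller than the gap from the HOMO of partner A to the LUMO of partner B at B3LYP-D3(BJ)/def2-SVP, 6.6 eV. And where does the path end? The step closes with a reaction energy of -60.0 kcal/mol in electronic energy between the separate, relaxed molecules of the two sides at ωB97M-V/def2-TZVP//B3LYP-D3(BJ)/def2-SVP in the gas phase.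

Next comes the shape of the saddle point, one bond at a time. The optimised structure has C7-C4 measuring 2.33 Å at the transition state. The forecast of 2.25 Å for C7-C4 is 0.08 Å shorter than the calculated value and counts as a hit. The second new bond appears as N9-C2 measuring 2.29 Å. The forecast of 2.50 Å for N9-C2 is 0.21 Å longer than the calculated value. For scale, the path finishes with C7-C4 measuring 1.51 Å at the product end of the path and N9-C2 measuring 1.44 Å.

How far have the bonds come at that point? The charges are IAO charges and the bond orders are of Wiberg's kind, in the IAO basis, at B3LYP-D3(BJ)/def2-SVP. In the calculation the saddle point has C7-C4 with a bond order of 0.27 at the transition state and N9-C2 with a bond order of 0.25. Among the bonds already present, it has C7-N6 with a bond order of 1.28, C4-C2 with a bond order of 2.50 and N6-N9 with a bond order of 2.26. Put as progress, C7-C4 stands at 27% of its change in bond order, and N9-C2 stands at 23% of its change in bond order. The two forming bonds have made 25% of their change in bond order on average. The same structure comes with a synchronicity of 0.92 at the transition state. Along the path the bonds change in one stage. The blind forecast that the transition state would be early holds: the saddle point is early.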